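How high is the barrier of the step `COc1cc[nH:1][c:3](=[O:2])n1.[OH2:5]>>COc1cc[n:1][c:3]([OH:2])n1.[OH2:5]`, and on what does that figure depend?

The bonds to be made are H1-O5 and O2-H5; the bonds to be broken are H1-N1 and O5-H5. The reactant is a six-membered ring with two nitrogens and a methoxy group. H1 sits on the ring nitrogen N1, and its neighbour C3 carries O2. H1 moves from N1 to O5, and H5 moves from O5 to O2. C3-O2 drops to a single bond, and O2 ends up as the hydroxy group of `COc1cc[n:1][c:3]([OH:2])n1`. O5 holds H5 at the start and the former H1 at the end, so the relay leaves as a water molecule with one hydrogen exchanged. As drawn, from left to right, this step is a tautomerisation by a 1,3-proton shift over one relay molecule.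

Three questions are open. How high does the saddle point stand? From which starting point is that height counted? How far does the figure move from one method to another and from one medium to another?

For the energies, the level here is ωB97M-V/def2-TZVP//B3LYP-D3(BJ)/ma-def2-SVP (with p functions on hydrogen) in a conductor-like polarizable continuum model of water and the kind of energy electronic energy, save where another is named; a barrier is measured from the separated molecules; the geometries were optimised in that medium too. The calculation gives a 12.6 kcal/mol barrier in electronic energy above the separated molecules at ωB97M-V/def2-TZVP//B3LYP-D3(BJ)/ma-def2-SVP (with p functions on hydrogen) in a conductor-like polarizable continuum model of water.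

The two molecules meet in a complex on the way to the saddle point, and that complex is a second zero. Counted from it, the step has an 18.0 kcal/mol barrier in electronic energy above the complex of the two partners at ωB97M-V/def2-TZVP//B3LYP-D3(BJ)/ma-def2-SVP (with p functions on hydrogen) in a conductor-like polarizable continuum model of water. How far apart do the two zeros lie? Counted from the complex of the two partners the barrier in electronic energy at B3LYP-D3(BJ)/ma-def2-SVP (with p functions on hydrogen) in a conductor-like polarizable continuum model of water is 5.7 kcal/mol higher than counted from the separated molecules. One caution: in a basis of this size each partner borrows the other's basis functions once the two are close, which lowers the complex and the transition state by a few kcal/mol against the separated molecules (basis-set superposition).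

The next variable is the method, and the structures stay as they are. What does a change of method do to the figure? The barrier in electronic energy above the separated molecules in a conductor-like polarizable continuum model of water, always with the saddle point and the minima on both sides as optimised at B3LYP-D3(BJ)/ma-def2-SVP (with p functions on hydrogen), comes to 11.3 kcal/mol at B3LYP-D3(BJ)/ma-def2-SVP (with p functions on hydrogen), 11.8 kcal/mol at B3LYP-D3(BJ)/def2-TZVP, 14.5 kcal/mol at ωB97X-D/def2-TZVP and 12.6 kcal/mol at ωB97M-V/def2-TZVP.

The last variable is what surrounds the molecules. First, the barrier, counted from the separated molecules, rises by 9.7 kcal/mol on the way from the gas phase into a conductor-like polarizable continuum model of dichloromethane, at B3LYP-D3(BJ)/ma-def2-SVP (with p functions on hydrogen), both on the geometries optimised in a conductor-like polarizable continuum model of water, in electronic energy. Next, the barrier, counted from the separated molecules, rises by 10.8 kcal/mol on the way from the gas phase into a conductor-like polarizable continuum model of acetonitrile, at B3LYP-D3(BJ)/ma-def2-SVP (with p functions on hydrogen), both on the geometries optimised in a conductor-like polarizable continuum model of water, in electronic energy. Finally, the barrier, counted from the separated molecules, rises by 11.0 kcal/mol on the way from the gas phase into a conductor-like polarizable continuum model of water, at B3LYP-D3(BJ)/ma-def2-SVP (with p functions on hydrogen), both on the geometries optimised in a conductor-like polarizable continuum model of water, in electronic energy.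

That leaves the far end of the path, where `COc1ccnc(O)n1` and the relay molecule stand. The step has a reaction energy in electronic energy between the minima at the two ends of the path at B3LYP-D3(BJ)/ma-def2-SVP (with p functions on hydrogen) in a conductor-like polarizable continuum model of water that comes to 7.1 kcal/mol. The step also has a reaction energy in electronic energy between the minima at the two ends of the path at ωB97M-V/def2-TZVP//B3LYP-D3(BJ)/ma-def2-SVP (with p functions on hydrogen) in a conductor-like polarizable continuum model of water that comes to 5.7 kcal/mol.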